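How far apart do the endo and exo paths lie when this dipole meets this alkene?

Let us begin with what the drawings show. The dipole is `C[N+:3](=[CH2:5])[CH2-:2]`. Its middle atom, N3, carries a methyl group, and the two atoms on either side of it, C2 and C5, are plain methylene ends. The alkene is `CCC/[CH:9]=[CH:1]/C`. Here C9 carries a propyl group and C1 carries a methyl group, and each of these two carbons also keeps one hydrogen. Those are all the groups on or next to the reacting atoms: one methyl group on the dipole, and one methyl and one propyl group on the alkene.

Now put the two partners together. The whole change, as drawn, is `C[N+:3](=[CH2:5])[CH2-:2].CCC/[CH:9]=[CH:1]/C>>CCC[C@H:9]1[CH2:2][N:3](C)[CH2:5][C@@H:1]1C`. Two bonds form, C5-C1 and C2-C9, and the five atoms C1, C9, C2, N3 and C5 close into a ring. Where, then, is the fork? Both paths make these two bonds. They go by different names, endo and exo, for the way the partners approach, and their products are drawn as mirror images: `CCC[C@H]1CN(C)C[C@@H]1C` on the endo path and `CCC[C@@H]1CN(C)C[C@H]1C` on the exo path. The hand drawn is arbitrary, as each path gives both enantiomers.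

What might one expect from these drawings? The forecaster mistakenly reasoned that the endo path would bring the methyl group on N3 close to the groups on C1 and C9; those two groups are trans, so each path puts just one of them on the N-methyl side. It reasoned that nothing polar in either partner would offset that supposed closeness. The forecaster expected that the exo path would have the lower barrier.

The setting, unless another is named: electronic energy, ωB97M-V/def2-TZVP//B3LYP-D3(BJ)/def2-SVP, the gas phase, with a barrier measured from the separated molecules. The blind forecast that the exo path would have the lower barrier does not hold: the barrier in electronic energy above the separated molecules at ωB97M-V/def2-TZVP//B3LYP-D3(BJ)/def2-SVP in the gas phase on the exo path, 2.1 kcal/mol, and that on the endo path, 2.1 kcal/mol, are about the same.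

Now let us walk each path to its transition state, looking at the two forming bonds. The endo saddle point shows 2.46 Å for C5-C1 and 2.51 Å for C2-C9 at the endo transition state. The exo saddle point shows 2.51 Å for C5-C1 and 2.46 Å for C2-C9 at the exo transition state.

Here is the gap you asked about: the barrier in electronic energy above the separated molecules at ωB97M-V/def2-TZVP//B3LYP-D3(BJ)/def2-SVP in the gas phase of the endo path and that of the exo path lie 0.0 kcal/mol apart, which counts as about the same. The exo path and the endo path lie too close to name a winner.

What can we still say about the two transition states? Take one bond at a time. At the methyl-bearing carbon of the alkene, C5-C1 at the endo transition state, 2.46 Å, is shorter than that bond at the exo transition state, 2.51 Å. At the propyl-bearing carbon, C2-C9 at the exo transition state, 2.46 Å, is shorter than that bond at the endo transition state, 2.51 Å.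

For the progress of each bond, note that the bond orders are of Wiberg's kind, in the IAO basis, at B3LYP-D3(BJ)/def2-SVP. On that measure, C5-C1 and C2-C9 are about equally far along at the endo transition state, and C2-C9 and C5-C1 are about equally far along at the exo transition state. Next comes the place of the saddle point along the path: the transition state is early in both paths. Placed side by side, the two paths are about the same in the mean share of their change in bond order that the two forming bonds have made and the synchronicity, all at the transition state.

The two products can be compared as well: the reaction energy in electronic energy between the separate, relaxed molecules of the two sides at ωB97M-V/def2-TZVP//B3LYP-D3(BJ)/def2-SVP in the gas phase on the exo path, -73.0 kcal/mol, and that on the endo path, -73.0 kcal/mol, are about the same. A last look goes to the barriers from the method that built the geometries: the barrier in electronic energy above the separated molecules at B3LYP-D3(BJ)/def2-SVP in the gas phase on the exo path, -1.0 kcal/mol, and that on the endo path, -1.0 kcal/mol, are about the same.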